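`[H]/N=[C:2](\[N:9]=[C:1]=O)[N:8](C)C`

N8-C1 is the bond to be made and N8-C2 the bond to be broken in `[H]/N=[C:2](\[N:9]=[C:1]=O)[N:8](C)C>>C[N:8](C)[C:1](=O)[N:9]=[C:2]=N`. In this step a carbon-nitrogen bond forms, a carbon-nitrogen bond breaks, a carbon-nitrogen single bond becomes a double bond and a carbon-nitrogen double bond becomes a single bond; the steps of its class, steps that start from one molecule, taken from a public data set and computed anew, all share this pattern of bonds between the same elements. The sorting looks at the changing bonds and at which of them share an atom, at nothing beyond in the molecule; the members hold up to 10 non-hydrogen atoms.

What is the starting molecule? It is an open chain built around C2. That carbon carries three nitrogens: N8, which bears two methyl groups; N9; and a nitrogen with one hydrogen, joined to C2 by a double bond. N9 is doubly bonded to C1, and C1 to an oxygen: an isocyanate group.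

Where does N8 end up? N8-C2 breaks and N8-C1 forms, and the dimethylamino group passes from C2 to C1, the carbon on the far side of N9. At the saddle point the reacting atoms N8, C1, N9 and C2 form a ring of four atoms.

What happens at N9? N9-C1 drops to a single bond and C2-N9 rises to a double bond.

What does the product hold that the reactant lacks? C1 now bears N8, N9 and the oxygen. C2 now stands between two double bonds, one to N9 and one to the nitrogen with the hydrogen: a carbodiimide unit.

Measured from the minimum at the reactant end of the path, the two barriers share one level, B3LYP-D3(BJ)/def2-SVP in the gas phase, which also gave geometries and harmonic frequencies; in this class one molecule passes through the saddle point. To the electronic barrier is added the change in zero-point energy, the energy that a molecule's vibrations keep even at absolute zero. The electronic barrier of this step, 31.8 kcal/mol, becomes 30.0 kcal/mol with zero-point energy: the correction amounts to -1.8 kcal/mol. The class is counted over 99 steps: their median correction is -1.6 kcal/mol, and four in five of them fall between -2.5 kcal/mol and -0.8 kcal/mol; the step told here lies inside that range. Taking 1.6 kcal/mol off the electronic barrier of each of these steps gave the one with zero-point energy to within 0.9 kcal/mol in at least four cases in five: the margin to keep. Applied here the rule yields 30.2 kcal/mol, the calculation 30.0 kcal/mol; that leaves 0.2 kcal/mol, which is inside the margin.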